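The 1,3-dioxolan-2-yl member is drawn as `C1COC([C:8]#[N+:6][S-:5])O1.CC(C)(C)[C:4]#[CH:3]>>CC(C)(C)[c:4]1[c:8](C2OCCO2)[n:6][s:5][cH:3]1`, and the methyl member as `C[C:8]#[N+:6][S-:5].CC(C)(C)[C:4]#[CH:3]>>CC(C)(C)[c:4]1[c:8](C)[n:6][s:5][cH:3]1`.

One class holds both reactions shown: taken from left to right as drawn, either one is a 1,3-dipolar cycloaddition of a nitrile sulfide to an alkyne.

Both reactions share their alkyne, which has a tert-butyl group on C4 and a hydrogen on C3, and both share the reacting chain of the nitrile sulfide: C8 is bonded to N6 and N6 to S5, with C8-N6 drawn as a triple bond, a formal positive charge on N6 and a formal negative charge on S5. These two separate molecules stand on the left-hand side of each reaction. On the right-hand side stands one molecule, an isothiazole, whose five-membered ring holds C3, C4, C8, N6 and S5. Two bonds form: C8-C4 joins the nitrile carbon to the substituted alkyne carbon, and S5-C3 joins sulfur to the terminal alkyne carbon. No pair of bonded atoms is parted: C8-N6 and C4-C3, triple bonds on the left-hand side, stand as ring bonds on the right-hand side, and the formal charges on N6 and S5 are gone. The changed group is the substituent on C8: a methyl group in the methyl member and, in the 1,3-dioxolan-2-yl member, a saturated five-membered ring with two oxygens, joined to C8 through the carbon between them. On the left-hand side this group sits directly on C8, an atom that gains a new bond. On the right-hand side it sits on the same atom, now a ring carbon between N6 and C4.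

Neither the kind of energy nor the medium changes: each number is an electronic reaction energy in the gas phase; reaction energies are ranked with their signs, the more negative being the lower, and not ranked at 1.0 kcal/mol or less apart; a reaction energy is, for both members, the difference between the separate, relaxed molecules of the two sides, left-hand side subtracted from right-hand side; at neither level is a structure relaxed again: reactants and products stand as optimised at B3LYP-D3(BJ)/def2-SVP.

For the reaction energy at B3LYP-D3(BJ)/def2-SVP the calculation returns -82.1 kcal/mol for the 1,3-dioxolan-2-yl member and -76.7 kcal/mol for the methyl member: a difference of 5.4 kcal/mol, and the 1,3-dioxolan-2-yl member lies lower.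

The 1,3-dioxolan-2-yl member's reaction energy at ωB97M-V/def2-TZVP amounts to -87.0 kcal/mol, the methyl member's to -81.8 kcal/mol; the difference comes to 5.2 kcal/mol, and the lower value belongs to the 1,3-dioxolan-2-yl member.

On paper, the methyl member's reaction forwards and the 1,3-dioxolan-2-yl member's backwards add up to an exchange, whose energy is the methyl member's reaction energy less the 1,3-dioxolan-2-yl member's.

Between B3LYP-D3(BJ)/def2-SVP and ωB97M-V/def2-TZVP the shifts in reaction energy are -4.9 kcal/mol for the 1,3-dioxolan-2-yl member, -5.1 kcal/mol for the methyl member; that takes the difference from +5.4 kcal/mol to +5.2 kcal/mol: a change of 0.2 kcal/mol.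

For 434 counted pairs from 325 reactions of the class, this change of level shifts a reaction energy by 6.5 kcal/mol and the difference within a pair by 0.5 kcal/mol, median sizes; in eight pairs out of ten the difference changes by at most 1.1 kcal/mol; of 229 pairs with a lower member at B3LYP-D3(BJ)/def2-SVP, that member is still the lower at ωB97M-V/def2-TZVP in 199, the other one in 6, and the call is too close in 24; the pairs counted for the class include this pair.

If a pair is a new one of this class, no correction is applied: the difference at B3LYP-D3(BJ)/def2-SVP is taken over at ωB97M-V/def2-TZVP, and eight times out of ten that misses by 1.1 kcal/mol or less; in 199 of the 229 ranked pairs the lower member stays the same; single reaction energies are shifted at least twice as much, 6.5 kcal/mol against 0.5 kcal/mol in the median; the counts compare one setting with the other and give no verdict on either level.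

Carried over unchanged, this pair's difference would be off by 0.2 kcal/mol, within the 1.1 kcal/mol allowed; the ranking is the same both times: the 1,3-dioxolan-2-yl member lies lower at B3LYP-D3(BJ)/def2-SVP and at ωB97M-V/def2-TZVP.

How often such an estimate holds was counted on some computed cases of the class; for further cases it may hold less often.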